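The methoxycarbonyloxy member, as drawn: `COC(=O)O[C:6]1=[C:1](Cl)[C:9](=[O:5])[C:4](=[O:7])[O:3]1>>COC(=O)O[C:6]([C:1](Cl)=[C:9]=[O:5])=[O:3].[C-:4]#[O+:7]`. The 4-fluorophenyl member, as drawn: `Fc1ccc([C:6]2=[C:1](Cl)[C:9](=[O:5])[C:4](=[O:7])[O:3]2)cc1>>[O+:7]#[C-:4].Fc1ccc([C:6](=[O:3])[C:1](Cl)=[C:9]=[O:5])cc1`. The pair shown is made of two reactions of a single class: from left to right as drawn, a loss of carbon monoxide from a furan-2,3-dione to an alpha-oxoketene each time.

Same in both: the left-hand side is one molecule built on a five-membered ring with one oxygen in it, and the right-hand side is two molecules, carbon monoxide and an alpha-oxoketene. Reading round the ring on the left: O3, then C4 with its carbonyl oxygen O7, C9 with its carbonyl oxygen O5, C1 carrying chlorine, C6, and back to O3, with a double bond between C1 and C6. On the right, C4 and O7 make up the carbon monoxide, drawn with a negative charge on C4 and a positive one on O7. The other product is the open chain O3, C6, C1, C9, O5, with chlorine on C1.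

Gone on the right are O3-C4 and C4-C9. Of the bonds that remain, O3-C6 rises to a double bond, C9-C1 rises to a double bond, C1-C6 drops to a single bond, and C4-O7 is drawn as a triple bond.

The one changed group stands on C6. The methoxycarbonyloxy member has its group bound there through an oxygen; the 4-fluorophenyl member has its group bound through a ring carbon, with fluorine para to C6. On both sides the group sits directly on C6, an atom whose bonds change, and C6 is next to O3, one end of the broken O3-C4. On the right, C6 is the carbonyl carbon attached to C1.

Reactants and products keep the structures optimised at B3LYP-D3(BJ)/def2-SVP, at whichever level their energy is computed; which member has the lower, that is the more negative, reaction energy is said only for differences above 1.0 kcal/mol; both reaction energies are defined alike: the difference between the separate, relaxed molecules of the two sides, with the left-hand side subtracted; gas phase and electronic energy are common to the four reaction energies.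

For the reaction energy at B3LYP-D3(BJ)/def2-SVP the calculation returns 13.3 kcal/mol for the methoxycarbonyloxy member and 29.0 kcal/mol for the 4-fluorophenyl member: a difference of 15.7 kcal/mol, and the methoxycarbonyloxy member lies lower.

The methoxycarbonyloxy member has a reaction energy of 7.3 kcal/mol at ωB97M-V/def2-TZVP, the 4-fluorophenyl member one of 20.5 kcal/mol, so that the methoxycarbonyloxy member lies 13.2 kcal/mol lower.

On paper, the 4-fluorophenyl member's reaction forwards and the methoxycarbonyloxy member's backwards add up to an exchange, whose energy is the 4-fluorophenyl member's reaction energy less the methoxycarbonyloxy member's.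

Between B3LYP-D3(BJ)/def2-SVP and ωB97M-V/def2-TZVP the shifts in reaction energy are -6.0 kcal/mol for the methoxycarbonyloxy member, -8.5 kcal/mol for the 4-fluorophenyl member; that takes the difference from +15.7 kcal/mol to +13.2 kcal/mol: a change of 2.5 kcal/mol.

From 238 reactions of this class 345 pairs were formed and counted: signs aside, the median is 8.0 kcal/mol for a reaction energy's shift and 0.5 kcal/mol for a difference's change, and 1.8 kcal/mol bounds the change in eight pairs out of ten; ranking is possible at B3LYP-D3(BJ)/def2-SVP for 200 pairs: at ωB97M-V/def2-TZVP the ranking comes out the same in 177, opposite in none, too close to call in 23; that count includes this pair.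

For a pair of the class that was not counted, the difference at ωB97M-V/def2-TZVP can be put equal to the one at B3LYP-D3(BJ)/def2-SVP, a rule that is off by 1.8 kcal/mol or less eight times out of ten; the ranking is kept in 177 of 200 ranked pairs; single reaction energies are shifted at least twice as much, 8.0 kcal/mol against 0.5 kcal/mol in the median; the 1.8 kcal/mol reflects how the differences scatter, not how accurate either level is.

In this pair the difference changes by 2.5 kcal/mol, outside the rule's 1.8 kcal/mol; the ranking is the same both times: the methoxycarbonyloxy member lies lower at B3LYP-D3(BJ)/def2-SVP and at ωB97M-V/def2-TZVP.

How often such an estimate holds was counted on some computed cases of the class; for further cases it may hold less often.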